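`COC(OC)[CH2:3][C:8][O:7]C`

C8 carries a methoxy group through O7 and has one other bond, to C3. C3 carries two hydrogens, H3 among them, and a neighbouring carbon that holds two further methoxy groups.

What happens to these atoms? The step as drawn is `COC(OC)[CH2:3][C:8][O:7]C>>COC(OC)/[CH:3]=[CH:8]\[O:7]C`. As drawn, from left to right, this step is a 1,2-shift of hydrogen in a singlet carbene. H3 leaves C3 for C8: H3-C8 forms, H3-C3 breaks, and C3-C8 gains double-bond character.

How high is the saddle point between these two structures? Unless something else is named, barriers are counted from the reactant at its lowest located minimum and given in electronic energy, in the gas phase, at ωB97M-V/def2-TZVP//B3LYP-D3(BJ)/def2-SVP. The calculation gives a barrier of 26.1 kcal/mol above the reactant at its lowest located minimum, in electronic energy at ωB97M-V/def2-TZVP//B3LYP-D3(BJ)/def2-SVP in the gas phase.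

Does that figure stay put when the kind of energy changes? Zero-point energy is the energy of vibration that a molecule retains in its lowest vibrational state. Counting it in gives a barrier of 23.8 kcal/mol above the reactant at its lowest located minimum, in electronic energy with zero-point energy at ωB97M-V/def2-TZVP//B3LYP-D3(BJ)/def2-SVP in the gas phase. Enthalpy comes next, with a barrier of 23.6 kcal/mol above the reactant at its lowest located minimum, in enthalpy at ωB97M-V/def2-TZVP//B3LYP-D3(BJ)/def2-SVP in the gas phase. Free energy in its harmonic treatment brings a barrier of 24.4 kcal/mol above the reactant at its lowest located minimum, in free energy (harmonic, 1 atm) at ωB97M-V/def2-TZVP//B3LYP-D3(BJ)/def2-SVP in the gas phase. The low modes can be handled separately, and this treatment yields a barrier of 24.1 kcal/mol above the reactant at its lowest located minimum, in free energy (low modes after Grimme, 1 atm) at ωB97M-V/def2-TZVP//B3LYP-D3(BJ)/def2-SVP in the gas phase. The remaining choice is the standard state. The harmonic treatment then has a barrier of 24.4 kcal/mol above the reactant at its lowest located minimum, in free energy (harmonic, 1 M) at ωB97M-V/def2-TZVP//B3LYP-D3(BJ)/def2-SVP in the gas phase. The low-mode treatment has a barrier of 24.1 kcal/mol above the reactant at its lowest located minimum, in free energy (low modes after Grimme, 1 M) at ωB97M-V/def2-TZVP//B3LYP-D3(BJ)/def2-SVP in the gas phase.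

What happens if the structures stay as they are and the method of the energy changes? One set of structures, the saddle point and the minima on both sides as optimised at B3LYP-D3(BJ)/def2-SVP, gives a barrier in electronic energy above the reactant at its lowest located minimum in the gas phase of 24.6 kcal/mol at B3LYP-D3(BJ)/def2-SVP, 26.7 kcal/mol at M06-2X/6-31G(d), 25.7 kcal/mol at ωB97X-D/6-311+G(d,p), 24.3 kcal/mol at ωB97X-D/def2-SVP and 26.1 kcal/mol at ωB97M-V/def2-TZVP. Each of the other levels can also be set against the level of the geometries. In electronic energy in the gas phase, the change from B3LYP-D3(BJ)/def2-SVP to M06-2X/6-31G(d)//B3LYP-D3(BJ)/def2-SVP raises the barrier, counted from the reactant at its lowest located minimum, by 2.1 kcal/mol. In electronic energy in the gas phase, the change from B3LYP-D3(BJ)/def2-SVP to ωB97X-D/6-311+G(d,p)//B3LYP-D3(BJ)/def2-SVP raises the barrier, counted from the reactant at its lowest located minimum, by 1.1 kcal/mol. In electronic energy in the gas phase, the change from B3LYP-D3(BJ)/def2-SVP to ωB97X-D/def2-SVP//B3LYP-D3(BJ)/def2-SVP moves the barrier, counted from the reactant at its lowest located minimum, by 0.3 kcal/mol: the two values count as about the same.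

Does a continuum around the molecule move the saddle point relative to the reactant? The calculation has two models for each of two media. The barrier, counted from the reactant at its lowest located minimum, moves by 0.2 kcal/mol on the way from the gas phase into a conductor-like polarizable continuum model of toluene, at B3LYP-D3(BJ)/def2-SVP, in electronic energy: the two values count as about the same. The second model of that medium comes next: the barrier, counted from the reactant at its lowest located minimum, moves by 0.1 kcal/mol on the way from the gas phase into the SMD (solvation model based on density) continuum model of toluene, at B3LYP-D3(BJ)/def2-SVP, in electronic energy: the two values count as about the same. The other medium takes the same two models in turn. The barrier, counted from the reactant at its lowest located minimum, moves by 0.4 kcal/mol on the way from the gas phase into a conductor-like polarizable continuum model of acetonitrile, at B3LYP-D3(BJ)/def2-SVP, in electronic energy: the two values count as about the same. The barrier, counted from the reactant at its lowest located minimum, moves by 0.1 kcal/mol on the way from the gas phase into the SMD (solvation model based on density) continuum model of acetonitrile, at B3LYP-D3(BJ)/def2-SVP, in electronic energy: the two values count as about the same.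

Where does the step lead once the former H3 sits on C8 and C3 is joined to C8 by a double bond? The step shows a reaction energy that comes to -49.7 kcal/mol between the minima at the two ends of the path, in electronic energy at B3LYP-D3(BJ)/def2-SVP in the gas phase. It also shows a reaction energy that comes to -45.9 kcal/mol between the minima at the two ends of the path, in electronic energy at ωB97M-V/def2-TZVP//B3LYP-D3(BJ)/def2-SVP in the gas phase.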